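Student: How high is the barrier for moving the carboxyl carbon from nitrogen to carbon in `C/[CH:7]=[CH:4]\[NH:5][C:8](=O)O`, and what does the saddle point look like?

Tutor: Let me begin with what a forecaster thought who saw only the drawings. The forecaster reasoned that this is a shift of an acyl-type group across a three-atom framework. It reasoned that the nitrogen lone pair is delocalised toward C7 and toward the carboxyl carbon, so that the bond from nitrogen to C8 should be fairly strong and the reactant should be stabilised.

Before going on, look at the drawings yourself. The labelled reaction is `C/[CH:7]=[CH:4]\[NH:5][C:8](=O)O>>[H]/[N:5]=[CH:4]\[C@H:7](C)[C:8](=O)O`. In the reactant C8 is bonded to N5; in the product `[H]/[N:5]=[CH:4]\[C@H:7](C)[C:8](=O)O` it is bonded to C7. So C8-C7 forms and N5-C8 breaks. C4-C7 drops to a single bond, and N5-C4 rises to a double bond. The reacting atoms N5, C4, C7 and C8 form a ring of four atoms at the transition state.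

Now the rest of the forecast. The forecaster argued that a shift of this kind should be electronically disfavoured as a single event. It reasoned that the small ring would force poor orbital alignment between the breaking and the forming bond. The forecaster thought that the carbonyl of the carboxyl group might help somewhat by accepting electron density, but it judged that this help would not change the barrier dramatically. On the barrier it therefore expected a high value. The forecaster held that bond making and bond breaking should be tightly coupled in the small ring, so that both bonds would be about equally advanced. It expected a clearly stretched breaking bond, a long forming bond and a central transition state.

Next, the geometry from the calculation. The saddle point shows C8-C7 at 2.02 Å and N5-C8 at 1.53 Å at the transition state. A word on definitions: charges are IAO charges and bond orders are Wiberg bond orders in the IAO basis, at B3LYP-D3(BJ)/def2-SVP on the data set's geometries. The calculation gives a C8-C7 bond order of 0.44 at the transition state and an N5-C8 bond order of 0.80. For the two bonds of the framework it gives an N5-C4 bond order of 1.60 and a C4-C7 bond order of 1.23. On how much of its change each has made: C8-C7 has made 45% of its change in bond order, and N5-C8 has made 30% of its change in bond order. For the pair, the two forming and breaking bonds have made 37% of their change in bond order on average.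

Now your question about the height. A convention for the energies: unless something else is named, an energy here is an electronic energy at B3LYP-D3/TZVP in the gas phase, and a barrier is counted from the reactant as the data set optimised it on its own. The energies are the RGD1 data set's own, at B3LYP-D3/TZVP; the set assigned the saddle point to this reaction with a trained classifier and reports no path followed from it at a DFT level; bond orders and charges are ours, at B3LYP-D3(BJ)/def2-SVP on the data set's geometries. The calculation gives a barrier of 69.0 kcal/mol in electronic energy at B3LYP-D3/TZVP in the gas phase (above the reactant as the data set optimised it on its own). For the two sides it gives a reaction energy of 9.4 kcal/mol in electronic energy at B3LYP-D3/TZVP in the gas phase (between the molecules of the two sides, each as the data set optimised it on its own). For the way back it gives a reverse barrier of 59.6 kcal/mol in electronic energy at B3LYP-D3/TZVP in the gas phase (above the product as the data set optimised it on its own).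

That leaves the verdicts, item by item. On the barrier: the blind forecast of 48.0 kcal/mol for the barrier in electronic energy at B3LYP-D3/TZVP in the gas phase (above the reactant as the data set optimised it on its own) came out 21.0 kcal/mol too low. On the forming bond: the blind forecast of 2.05 Å for C8-C7 at the transition state came out 0.03 Å too long, which counts as a hit. On the breaking bond: the forecast of 1.95 Å for N5-C8 came out 0.42 Å too long. On the position of the saddle point: the blind forecast that the transition state would be central does not hold: this is an early transition state.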